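`[CuH:3]<-1<-2(<-[CH2:1]=[CH:2]2Cc2c(OC(=O)c3ccccc3)ccc3ccc(=O)oc23)<-[P](C)(C)c2ccccc2[P]1(C)C`

Next to copper sit a hydride, an alkene held side-on through C1 and C2, and the two phosphorus atoms of a chelating ligand: `[CuH:3]<-1<-2(<-[CH2:1]=[CH:2]2Cc2c(OC(=O)c3ccccc3)ccc3ccc(=O)oc23)<-[P](C)(C)c2ccccc2[P]1(C)C>>[Cu:3]<-1([CH2:1][CH2:2]Cc2c3c(ccc2OC(=O)c2ccccc2)ccc(=O)o3)<-[P](C)(c2c([P]1(C)C)cccc2)C`. At the start Cu3 holds bis(dimethylphosphino)benzene. The alkene is terminal: C1 carries two hydrogens, and C2 carries one hydrogen and a methylene group. That methylene group ties the alkene to a fused bicyclic lactone, whose benzene ring also bears a benzoate ester. Neither carbonyl group is bonded to copper in the drawing, and the whole organic frame beyond the alkene stays intact across the step. What happens here is the shift of a hydride from copper to the inner carbon of a bound alkene. As drawn, C2-H3 forms, Cu3-H3 and Cu3-C2 break, and C2-C1 drops from a double to a single bond. In the final form, C1 holds Cu3 by a single bond, C2 has gained H3, and both phosphorus atoms remain on the metal, which now carries an alkyl group in place of the hydride and the alkene. Both geometries and energies were obtained with OrbMol v2, which is a neural network potential; it was trained to reproduce ωB97M-V/def2-TZVPD, and geometries and energies carry a correction from a small network, which learned at that level from related steps but from none that leave copper on the end carbon. Which carbon of the alkene takes the hydride? The direction of addition was set by the drawing and not chosen by the calculation, and the direction with Cu3 on C2 is not covered here. Does the hydride attack the ester or the lactone before it reaches the alkene? Whether the hydride would take another group of the molecule first was not examined. The account opens at the hydride complex and ends at the alkyl complex. This is a single step of the cycle, from a complex taken as formed. Which spin state do the points carry? The complex was computed as a singlet throughout. The lengths follow H3 on its path from Cu3 to C2. Cu3-H3 is 1.58 Å in the starting form and 1.62 Å at the top of the barrier, and in the starting form Cu3-C2 is 2.17 Å, at the top of the barrier 2.10 Å. C2-H3 comes to 1.64 Å at the top of the barrier, while C2-C1 is 1.36 Å in the starting form and 1.42 Å at the top of the barrier. No bond lengths are quoted for the end, as too few were checked. The energies come last. Barriers are counted from the starting minimum, as gas-phase electronic energy. The hydride shift climbs a 10.5 kcal/mol barrier. One starting conformer stands behind the barrier. The step ends 14.8 kcal/mol below its start, and the final form faces a return barrier of 25.3 kcal/mol. Zero-point energy is not part of the electronic energies, while a hydrogen moves in this step.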